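Two bonds have to be made in `[CH:2]#[N+:8][S-:1].CN(c1ccccc1)[C:5]#[N:7]>>CN(c1ccccc1)[c:5]1[s:1][n:8][cH:2][n:7]1`: C2-N7 and S1-C5. Nothing in the drawing is cut outright. C2-N8 and N7-C5 are both drawn as triple bonds on the left, and on the right both stand inside the new ring. That ring is easy to count in the product: five atoms, made up of one sulfur, two nitrogens and two carbons.

The step drawn here, read from left to right, is a 1,3-dipolar cycloaddition of a nitrile sulfide to a nitrile.

Partner A is `[CH:2]#[N+:8][S-:1]`, which bears S1, C2 and N8, and partner B is `CN([C:5]#[N:7])c1ccccc1`, which bears C5 and N7. Now look at what sits on the reacting atoms. C2 carries a single hydrogen, and S1 is an end atom, joined to N8 alone. C5 bears a nitrogen with a methyl and a phenyl group on it, and that nitrogen stays attached to C5 in the product.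

The drawing leaves several things open for anyone planning this reaction. How long are the two new bonds at the top of the climb? How high is the barrier, what does a solvent do to it, and where does the step end?

Start with the geometry. The saddle point shows lengths of 2.02 Å for C2-N7 and 2.86 Å for S1-C5 at the transition state, and it has a single imaginary frequency of 373i cm-1. The path has a single stage.

Distances alone give no scale for a new bond, so a second measure comes in. By bond order is meant the Wiberg bond order in the IAO basis, by charge the IAO charge, at B3LYP-D3(BJ)/def2-SVP. How far has each new bond come? Set side by side, the bond order of S1-C5 at the transition state, 0.18, is smaller than that of C2-N7, 0.32. Measured against the whole change from start to finish, C2-N7 has made 25% of its change in bond order at the transition state, and S1-C5 has made 16% of its change in bond order. On average the two forming bonds stand at 21% of their change in bond order, and this is an early transition state. Of the bonds drawn triple, the saddle point has C2-N8 with a bond order of 2.27 at the transition state and N7-C5 with a bond order of 2.49.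

Which partner passes charge to the other? Partner A has taken up 0.05 e of charge at the transition state, and partner B has given up 0.05 e of charge at the transition state.

How high is the barrier? Barriers are counted from the complex of the two partners; unless something else is named they are given in electronic energy, in the gas phase, at ωB97M-V/def2-TZVP//B3LYP-D3(BJ)/def2-SVP. This step comes with a barrier of 17.3 kcal/mol in electronic energy above the complex of the two partners at ωB97M-V/def2-TZVP//B3LYP-D3(BJ)/def2-SVP in the gas phase.

What happens to the climb in a solvent? Going from the gas phase to the SMD (solvation model based on density) continuum model of toluene at B3LYP-D3(BJ)/def2-SVP, in electronic energy, raises the barrier, counted from the separated molecules, by 3.1 kcal/mol. Taking the other solvent, going from the gas phase to the SMD (solvation model based on density) continuum model of acetonitrile at B3LYP-D3(BJ)/def2-SVP, in electronic energy, raises the barrier, counted from the separated molecules, by 4.9 kcal/mol.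

And the end of the step? The finished ring comes with a -57.7 kcal/mol reaction energy in electronic energy between the minima at the two ends of the path at ωB97M-V/def2-TZVP//B3LYP-D3(BJ)/def2-SVP in the gas phase.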